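How high is the barrier when the ring in `c1ccc(-c2cccc([C:1]3=[CH:9][C:4](=[O:6])[C:10](=[O:5])[O:7]3)c2)nc1>>c1ccc(-c2cccc([C:1]([CH:9]=[C:4]=[O:6])=[O:7])c2)nc1.[C-:10]#[O+:5]` gives up carbon monoxide, and which bonds have to change on the way?

Start with the bonds. O7-C10 breaks and C10-C4 breaks, and no new bond forms. Those two are the bonds that tie C10 into the ring, and they are the only two that break.

The reactant `[O:6]=[C:4]1[CH:9]=[C:1](c2cccc(-c3ccccn3)c2)[O:7][C:10]1=[O:5]` holds a five-membered ring. Its members, going round, are C1, C9, C4, C10 and O7. C1 and C9 share a double bond, and C4 carries O6 as a ketone oxygen. C10 carries O5 and is joined to the ring oxygen O7, so C10 is a lactone carbonyl carbon.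

Cut free of both ring neighbours, C10 leaves with O5 as `[C-:10]#[O+:5]`. C10-O5 is drawn double in the reactant and triple in the product, with a formal negative charge on C10 and a formal positive charge on O5.

What remains is an open chain, and each atom needs its bonds recounted. O7 had two single bonds, to C1 and to C10. With C10 gone, O7-C1 rises to a double bond, and O7 is now a ketone oxygen. C1 already has the aryl group and C9 as neighbours, and C9-C1 drops to a single bond. C9 keeps one double bond, with a new partner: C4-C9 rises to a double bond. C4, with C10 gone, has double bonds to C9 and to O6. The organic product `[O:6]=[C:4]=[CH:9][C:1](=[O:7])c1cccc(-c2ccccn2)c1` is therefore a ketone at C1 joined through C9 to a ketene unit.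

The aryl group on C1 is a phenyl ring that carries a pyridine ring at its meta position, attached through the carbon next to nitrogen. It appears unchanged on both sides, and none of its bonds breaks. Both breaks belong to the same step, which runs from the ring to the two products.

How high does the saddle point of this step stand?

No structure was relaxed in a solvent: each number there rests on single points at the gas-phase geometries and is set against the gas phase; energies are electronic, at B3LYP-D3(BJ)/def2-SVP, the barrier counted from the minimum at the reactant end of the path; 0.5 kcal/mol or less counts as about the same.

In the calculation, the step has a barrier of 28.5 kcal/mol in the gas phase.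

With the conductor-like model, acetonitrile raises the barrier by 3.3 kcal/mol; toluene raises it by 1.8 kcal/mol.

With SMD, acetonitrile raises the barrier by 4.5 kcal/mol; toluene raises it by 2.9 kcal/mol.

The two continuum models part most for acetonitrile: SMD gives a barrier 1.2 kcal/mol higher than the conductor-like model.

By charge is meant the IAO charge.

The labelled atoms are the ring atoms C1, C9, C4, C10 and O7, with O5 on C10 and O6 on C4; at them O7-C10 and C10-C4 break, O7-C1 and C4-C9 each rise to a double bond, C9-C1 drops to a single bond, and C10-O5 is drawn triple in the product.

Signs aside, the labelled atoms bear about as much charge at the transition state as at the reactant end of the path.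

In every 100 steps computed alike whose labelled atoms bear about as much charge, signs aside, at the transition state, acetonitrile in the conductor-like model lowers the barrier in 46, raises it in 18 and leaves it about the same in 36: this step belongs to the 18 with the higher barrier; in SMD acetonitrile raises this step's barrier.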